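`FC(F)(F)c1ccc(-[c:3]2[n:10][n:6][cH:9][n:4][n:1]2)cc1.CO[C:11]#[CH:8]>>CO[C:11]1=[CH:8][C@@:3]2(c3ccc(C(F)(F)F)cc3)[N:10]=[N:6][C@@H:9]1[N:4]=[N:1]2`

`Br[c:3]1[n:10][n:6][cH:9][n:4][n:1]1.CO[C:11]#[CH:8]>>CO[C:11]1=[CH:8][C@:3]2(Br)[N:10]=[N:6][C@H:9]1[N:4]=[N:1]2`

The pair shown is made of two reactions of a single class: each time, from left to right as drawn, a Diels-Alder reaction of an azine with an alkyne.

The one thing that separates the 4-(trifluoromethyl)phenyl member from the bromo member is the group on C3: a 4-(trifluoromethyl)phenyl group in the one, a bromine atom in the other. Each left-hand side holds two molecules: a six-membered ring of four nitrogens and two carbons, with that group on one carbon and a hydrogen on the other, and an alkyne with a methoxy group on one end and a hydrogen on the other. Each right-hand side holds one bicyclic molecule, whose two bridgehead carbons are joined by three bridges of two atoms each. In both members two bonds form, C3-C8 and C9-C11, and they tie the alkyne carbons to the two ring carbons. Between the two sides no bond is lost outright. C8-C11 drops from a triple to a double bond, N1-N4 and N10-N6 rise to double bonds, and C3-N1, C3-N10, N4-C9 and N6-C9 drop to single bonds. On both sides the changed group stands directly on C3, an end of the new bond C3-C8 and a bridgehead on the right-hand side. The bromine is bonded to that atom itself. In the other member a phenyl carbon is bonded to C3, and the trifluoromethyl group stands at the para position of the phenyl ring, counted from C3.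

Neither the kind of energy nor the level changes: each number is an electronic reaction energy at B3LYP-D3(BJ)/def2-SVP; in the solvent model no structure is relaxed again: reactants and products stand as optimised in the gas phase; which member has the lower, that is the more negative, reaction energy is said only for differences above 1.0 kcal/mol; right-hand side less left-hand side, taken between the separate, relaxed molecules of the two sides: that is either member's reaction energy. The 4-(trifluoromethyl)phenyl member has a reaction energy of -44.0 kcal/mol in the gas phase, the bromo member one of -48.3 kcal/mol; the bromo member's reaction energy is the lower of the two, by 4.3 kcal/mol. In a conductor-like polarizable continuum model of toluene the 4-(trifluoromethyl)phenyl member shows a reaction energy of -42.3 kcal/mol, the bromo member one of -46.4 kcal/mol; the bromo member's reaction energy is the lower of the two, by 4.1 kcal/mol. The bromo member's reaction energy less the 4-(trifluoromethyl)phenyl member's equals the energy of an exchange on paper, in which the bromo member's reaction runs forwards and the 4-(trifluoromethyl)phenyl member's backwards. The step from the gas phase to the conductor-like model of toluene changes the reaction energy of the 4-(trifluoromethyl)phenyl member by +1.7 kcal/mol and that of the bromo member by +1.9 kcal/mol; the difference between the two changes by 0.2 kcal/mol, from -4.3 kcal/mol to -4.1 kcal/mol. Within the class (100 counted pairs from 84 reactions), a pair's difference changes by a median of 0.2 kcal/mol, against 1.9 kcal/mol for a reaction energy alone, both as sizes; in eight pairs out of ten the change is 0.4 kcal/mol or less; ranking is possible in the gas phase for 82 pairs: in the conductor-like model of toluene the ranking comes out the same in 78, opposite in none, too close to call in 4; this pair is one of the pairs counted for the class. In the case of one more pair from this class, take the difference as it stands in the gas phase and use that value in the conductor-like model of toluene: eight pairs out of ten stay within 0.4 kcal/mol; the ranking is kept in 78 of 82 ranked pairs; single reaction energies are shifted at least twice as much, 1.9 kcal/mol against 0.2 kcal/mol in the median; the counts compare one setting with the other and give no verdict on the continuum model. In this pair the difference changes by 0.2 kcal/mol, within the rule's 0.4 kcal/mol; and the bromo member keeps the lower reaction energy from the gas phase to the conductor-like model of toluene.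

How often such an estimate holds was counted on some computed cases of the class; for further cases it may hold less often.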